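What could the forecaster see, and what could it not? It saw the drawn structures and the bonds that change, and it saw no number of any calculation. The step as drawn is `Cc1cccc(NC(=O)c2cncc(N3C[C@@H]4C[N@@+:5]([CH2:2][CH:6]=[CH2:1])([O-:9])C[C@@H]4C3)n2)c1>>c1ncc(nc1C(=O)Nc1cccc(C)c1)N1C[C@@H]2C[N:5](C[C@@H]2C1)[O:9][CH2:1][CH:6]=[CH2:2]`. In kind, the step is a [2,3]-sigmatropic shift of an N-allyl amine oxide. In the reactant, N5 bears a formal positive charge, O9 bears a formal negative charge, and C2 is bonded to N5. In the product, O9 is bonded to both N5 and C1, and the double bond lies between C6 and C2. So C2-N5 breaks and C1-O9 forms.

What has to be known? The height of the barrier comes before anything else. The forecaster reasoned that the reactant was a strongly charge-separated dipole and that neutralising it would release energy. It expected a fairly early transition state for that reason. In the gas phase the polar oxygen would find nothing to stabilise it, so the reactant should sit relatively high in energy. The forecaster thought that this should keep the barrier down, though bringing the oxygen over the alkene terminus should cost something.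

The second thing to know is the length of each partial bond. The forecaster thought the bond from C2 to the cationic nitrogen would be weak and would give way readily. It reasoned that an early transition state should leave C1-O9 long, while the cyclic array should restrain it.

On what do the answers rest? The structures and energies were computed with a neural network potential, OrbMol v2. The measure is gas-phase electronic energy, from the path's first minimum.

How large is the barrier, then? The step has a 25.9 kcal/mol barrier, and the blind forecast of 17.0 kcal/mol for the barrier lay 8.9 kcal/mol too low. Beside it stands a -10.8 kcal/mol reaction energy between the two end minima. The path was followed from a single starting conformer.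

What does the saddle point look like? Wiberg bond orders were computed with GFN2-xTB. The calculation returns C1-O9 with a bond order of 0.42 at the saddle beside C2-N5 with a bond order of 0.37. Within the allyl unit it has C6-C2 with a bond order of 1.47 and C1-C6 with a bond order of 1.44.

Now the lengths, and the bond that breaks comes up for inspection here. The optimised structures have C2-N5 at 1.50 Å at the reactant end. Next to that comes C2-N5 at 1.98 Å at the transition state, and the forecast of 1.95 Å for C2-N5 proved 0.03 Å too short.

What of the bond to oxygen? The optimised structures have C1-O9 measuring 1.43 Å at the product end. Next to that comes C1-O9 at 1.96 Å at the transition state, and the forecast of 2.10 Å for C1-O9 turned out 0.14 Å too long. The potential was trained to match ωB97M-V in def2-TZVPD. To match DFT on steps of this kind, the energy of the saddle point was lowered by three tenths of a kcal/mol.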